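Student: Which bonds have to be made and broken in `C[N-:5][N+:7]#[C:9]C(F)(F)F.Fc1c(F)c(F)c(C[C:1]#[CH:8])c(F)c1F>>C[n:5]1[n:7][c:9](C(F)(F)F)[cH:8][c:1]1Cc1c(F)c(F)c(F)c(F)c1F`, and how far does its barrier shift between two kinds of calculation?

Tutor: Two bonds have to be made, C9-C8 and N5-C1, and no bond has to break outright. The step drawn here, read from left to right, is a 1,3-dipolar cycloaddition of a nitrile imine to an alkyne. The nitrile imine `C[N-:5][N+:7]#[C:9]C(F)(F)F` offers a chain of three reacting atoms: N5 carries a methyl group and a formal negative charge, N7 in the middle carries a formal positive charge, and C9 carries a trifluoromethyl group and is joined to N7 by a triple bond. The alkyne `[CH:8]#[C:1]Cc1c(F)c(F)c(F)c(F)c1F` is a terminal one: C8 carries a hydrogen, and C1 carries a methylene group that links it to a pentafluorophenyl ring. C9-N7 and C8-C1, both drawn triple on the left, are drawn as ring bonds on the right. New in the product is a pyrazole ring of five atoms, N5, N7, C9, C8 and C1, drawn with no formal charges: C9, with its trifluoromethyl group, now has the hydrogen-bearing C8 as a ring neighbour, and N5, with its methyl group, has C1, which bears the methylene group.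

Barriers from the separated molecules, in electronic energy, in the gas phase, on geometries optimised at B3LYP-D3(BJ)/def2-SVP. 2.7 kcal/mol at B3LYP-D3(BJ)/def2-SVP, 6.0 kcal/mol at B3LYP-D3(BJ)/def2-TZVP: this step's barrier moves by +3.3 kcal/mol between the two. Its class, 112 steps computed alike, has a median of +2.5 kcal/mol for that change, with eight of ten from +2.0 kcal/mol to +3.6 kcal/mol: this step lies inside that span. The barrier at B3LYP-D3(BJ)/def2-TZVP of a next step computed alike is estimated by its barrier at B3LYP-D3(BJ)/def2-SVP with the class's median added, give or take 1.1 kcal/mol: of the steps counted, eight of ten or more bear that out. This step's own barriers, 2.7 kcal/mol at B3LYP-D3(BJ)/def2-SVP and 6.0 kcal/mol at B3LYP-D3(BJ)/def2-TZVP, differ by 3.3 kcal/mol; with the median added the sum reads 5.2 kcal/mol and misses by 0.8 kcal/mol: within the allowance. The 112 steps counted do not include this step.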